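What can we say about this barrier before anything is computed for this molecule? Let us put the two structures on the board and read them. One partner is `[CH-:1]=[NH2+:8]`, a small species with a formal negative charge on C1 and a formal positive charge on N8. The second partner is `CO/C(N)=[CH:9]/C`, where C9 is one end of a carbon-carbon double bond and carries a methyl group and the hydrogen H9. The neighbouring carbon of that double bond holds an amino group and a methoxy group. The product is `CO/C(N)=[C:9](/C)[CH2:1][NH2:8]`. Comparing the drawings, C1 ends up between C9 and H9. C1-C9 forms and C1-H9 forms, while C9-H9 breaks. C1, C9 and H9 make a three-membered ring at the saddle point, and N8 stands outside that ring. The double bond at C9 is drawn in the same place on both sides of the arrow.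

Now we look for relatives of this event. What do the members share?

What makes these reactions one class: C1-H9 and C1-C9 form, C9-H9 breaks, and C1-N8 changes its bond order; two reactant molecules; the RGD1 data set, computed anew at B3LYP-D3(BJ)/def2-SVP. Nothing else is shared by rule. The numbers of the class are counted over 36 of the reactions of this class from the RGD1 data set that we have computed anew, each with a path of our own that joins its two ends.

Before we write an energy on the board we fix our convention: barriers are counted from the complex of the two partners; unless something else is named they are given in electronic energy, in the gas phase, at ωB97M-V/def2-TZVP//B3LYP-D3(BJ)/def2-SVP. With that settled, how high do the relatives lie? Our anchor is a median barrier of the class of 29.7 kcal/mol in electronic energy above the complex of the two partners. Toward the upper end of the spread we find a 90th-percentile barrier of the class of 39.7 kcal/mol.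

How does that translate into a number for our own pair of molecules? Here the class card's estimate of 29.7 kcal/mol for the barrier in electronic energy above the complex of the two partners at ωB97M-V/def2-TZVP//B3LYP-D3(BJ)/def2-SVP in the gas phase, made without this reaction, came out 2.2 kcal/mol too low. How trustworthy is such a procedure over the whole set? Its own test gives a mean absolute error of 5.3 kcal/mol for the card's own estimate of the barrier in electronic energy (the median of the other members), each member left out in turn.

Then we turn to the case itself. The calculation for this reaction finds a 31.9 kcal/mol barrier in electronic energy above the complex of the two partners at ωB97M-V/def2-TZVP//B3LYP-D3(BJ)/def2-SVP in the gas phase. And where does the path end? It comes with a reaction energy of -49.9 kcal/mol in electronic energy between the minima at the two ends of the path at ωB97M-V/def2-TZVP//B3LYP-D3(BJ)/def2-SVP in the gas phase.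

The lengths remain. How far apart do the carbons stand among the relatives when the hydrogen is in flight? The set shows a median C1-C9 length of 2.30 Å at the transition states of the class and a 90th-percentile C1-C9 length of 2.43 Å. For the bond to hydrogen that is given up, the spread runs between a 10th-percentile C9-H9 length of 1.36 Å and a 90th-percentile C9-H9 length of 1.55 Å. What does that yield for our three bonds? For the new bond to hydrogen, the class card's estimate of 1.22 Å for C1-H9 at the transition state, made without this reaction, came out 0.01 Å too short. For the carbon-carbon contact, the class card's estimate of 2.30 Å for C1-C9 at the transition state, made without this reaction, came out 0.10 Å too long. For the old bond to hydrogen, the class card's estimate of 1.45 Å for C9-H9 at the transition state, made without this reaction, came out 0.05 Å too long. The optimised saddle point of this reaction itself has lengths of 1.23 Å for C1-H9 and 2.20 Å for C1-C9 and 1.40 Å for C9-H9 at the transition state.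

One word on terms, for the question of progress: by bond order is meant the Wiberg bond order in the IAO basis, at B3LYP-D3(BJ)/def2-SVP. Where on the path does the saddle point lie? In the calculation, the transition state is central. How does the hydrogen stand between its two carbons? We find that at the transition state, C9-H9 and C1-H9 are about equally far along. And against the carbon-carbon bond, C9-H9 is further along than C1-C9 at the transition state.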